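The forecaster could see the structures and the bonds that change, and it could see no number of the calculation. The step as drawn is `COC(OC)[C:6]#[C:7][CH2:9][O:5][S:1]C(C)C>>COC(OC)[C:6](=[C:7]=[CH2:9])[S@@:1](C(C)C)=[O:5]`. The step drawn here, read from left to right, is a [2,3]-sigmatropic rearrangement of a propargylic sulfenate to an allenyl sulfoxide.

Read the left side from the acetal end. A carbon carrying two methoxy groups sits on C6, C6 is triple-bonded to C7, and C7 is joined to the methylene carbon C9. From C9 the chain runs on through O5 to S1, and S1 carries an isopropyl group. On the right side S1 is bonded to C6 and keeps O5 as a doubly bonded oxygen. C6, C7 and C9 now make a chain of two double bonds. So C6-S1 forms and C9-O5 breaks, while C7-C9 rises to a double bond.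

The forecaster reasoned that sulfur would reach across to C6 in one cyclic move as C9-O5 loosened. It thought that this cyclic arrangement would be comfortable for the linear alkyne and the short flexible chain. The forecaster expected the acetal group to make C6 slightly more receptive to sulfur and to lower the barrier a little. It assumed that the bare methylene end at C9 would cost nothing. The forecaster guessed a barrier from these points. The forecaster pictured C6-S1 as still long at the transition state and C9-O5 as clearly stretched. The forecaster expected a step that would run downhill, and it reasoned that the transition state should not lie late. It argued that the stretching of C9-O5 and the bending of the alkyne should speak against an early one. The forecaster concluded that the transition state would be central.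

Now to the optimised structures. At the transition state the reacting atoms form a ring of five atoms. Take the bond that must break. Where the path begins, the structure has C9-O5 at 1.42 Å at the reactant end of the path. The saddle point has C9-O5 at 1.74 Å at the transition state. The forecast of 1.95 Å for C9-O5 came out 0.21 Å too long. Now the bond that must form. The same saddle point carries C6-S1 at 2.01 Å. The forecast of 2.35 Å for C6-S1 came out 0.34 Å too long. The path ends with C6-S1 at 1.85 Å at the product end of the path.

The motion at the saddle point is the next thing to look at. The structure has a single imaginary frequency of 294i cm-1. C9-O5 makes up 98% of the stretching of the two forming and breaking bonds in the imaginary mode, and C6-S1 makes up 2% of the stretching of the two forming and breaking bonds in the imaginary mode.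

By bond order is meant the Wiberg bond order in the IAO basis, by charge the IAO charge, at B3LYP-D3(BJ)/def2-SVP. How far have the bonds come at the saddle point? The two bonds in play stand with a bond order of 0.63 for C6-S1 at the transition state and a bond order of 0.58 for C9-O5. Around the ring, the other bonds have a bond order of 1.35 for C7-C9, a bond order of 1.04 for O5-S1 and a bond order of 2.11 for C6-C7. C6-S1 has made 79% of its change in bond order, and C9-O5 has made 39% of its change in bond order. The two forming and breaking bonds have made 59% of their change in bond order on average, with a synchronicity of 0.66 at the transition state. C6-S1 is further along than C9-O5 at the transition state. The blind forecast that the transition state would be central holds: the transition state is central.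

Sulfur and oxygen carry charges worth a look. Where the path begins, the structure shows 0.28 e on S1 at the reactant end of the path and -0.49 e on O5. At the saddle point there are 0.78 e on S1 at the transition state and -0.64 e on O5.

Last come the energies. The setting, unless another is named: free energy (low modes after Grimme, 1 M), ωB97M-V/def2-TZVP//B3LYP-D3(BJ)/def2-SVP, the gas phase, with a barrier measured from the reactant at its lowest located minimum. The step as a whole comes with a reaction energy that comes to -5.5 kcal/mol between the reactant and the product, each at its lowest located minimum, in free energy (low modes after Grimme, 1 M) at ωB97M-V/def2-TZVP//B3LYP-D3(BJ)/def2-SVP in the gas phase. The climb to the saddle point comes out as a barrier that comes to 17.3 kcal/mol above the reactant at its lowest located minimum, in free energy (low modes after Grimme, 1 M) at ωB97M-V/def2-TZVP//B3LYP-D3(BJ)/def2-SVP in the gas phase. The blind forecast of 19.0 kcal/mol for the barrier in free energy (low modes after Grimme, 1 M) above the reactant at its lowest located minimum at ωB97M-V/def2-TZVP//B3LYP-D3(BJ)/def2-SVP in the gas phase came out 1.7 kcal/mol too high, which counts as a hit.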